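`COC(N=[C:7]=[N:1]C)OC.[O:2]=[CH:5][OH:3]`

Two nitrogens flank C7 in the carbodiimide `COC(N=[C:7]=[N:1]C)OC`, and each is doubly bonded to it. N1 carries a methyl group, and the other nitrogen carries a carbon that bears two methoxy groups and one hydrogen. In the partner `[O:2]=[CH:5][OH:3]`, C5 bears one hydrogen, the doubly bonded O2 and the singly bonded O3, and H3 sits on O3. The step as drawn is `COC(N=[C:7]=[N:1]C)OC.[O:2]=[CH:5][OH:3]>>COC(/N=[C:7](/[NH:1]C)[O:2][CH:5]=[O:3])OC`. N1-H3 and C7-O2 are the new bonds, and O3-H3 breaks. N1-C7 drops to a single bond, while the bond from C7 to the other nitrogen stays double as drawn. O2-C5 drops to a single bond, and C5-O3 rises to a double bond, so the two oxygens of the acid exchange their roles. In the product, O2 links C7 to C5, and the former H3 sits on N1.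

The step drawn here, read from left to right, is an addition of a carboxylic acid to a carbodiimide over a ring of six, giving the O-acylisourea.

The saddle point of this step and the minima on both sides were optimised at B3LYP-D3(BJ)/def2-SVP, and every other level named here is a single point on those geometries. This leaves two open questions. How high is the barrier at the level of the geometry, and how far does the number differ at the other levels?

Energies are given in electronic energy at B3LYP-D3(BJ)/def2-SVP in the gas phase and a barrier is counted from the separated molecules, unless something else is named. For the saddle point, the calculation arrives at a barrier that comes to 2.2 kcal/mol in electronic energy above the separated molecules at B3LYP-D3(BJ)/def2-SVP in the gas phase. Between the two sides of the step stands a reaction energy of -20.5 kcal/mol in electronic energy between the separate, relaxed molecules of the two sides at B3LYP-D3(BJ)/def2-SVP in the gas phase.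

The next level in the line, B3LYP/def2-SVP, has the basis set of the geometry's level. Its single point yields a barrier that comes to 6.7 kcal/mol in electronic energy above the separated molecules at B3LYP/def2-SVP//B3LYP-D3(BJ)/def2-SVP in the gas phase. For the two sides it yields a reaction energy of -15.7 kcal/mol in electronic energy between the separate, relaxed molecules of the two sides at B3LYP/def2-SVP//B3LYP-D3(BJ)/def2-SVP in the gas phase. Set against B3LYP-D3(BJ)/def2-SVP, B3LYP/def2-SVP//B3LYP-D3(BJ)/def2-SVP raises the barrier, counted from the separated molecules, by 4.5 kcal/mol; both barriers are in electronic energy in the gas phase.

What does another basis set give with that functional? The level in question is B3LYP/6-31G(d). The single point there comes out as a barrier that comes to 7.5 kcal/mol in electronic energy above the separated molecules at B3LYP/6-31G(d)//B3LYP-D3(BJ)/def2-SVP in the gas phase, and the two sides stand at a reaction energy of -16.2 kcal/mol in electronic energy between the separate, relaxed molecules of the two sides at B3LYP/6-31G(d)//B3LYP-D3(BJ)/def2-SVP in the gas phase. Set against B3LYP-D3(BJ)/def2-SVP, B3LYP/6-31G(d)//B3LYP-D3(BJ)/def2-SVP raises the barrier, counted from the separated molecules, by 5.3 kcal/mol; both barriers are in electronic energy in the gas phase.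

Another functional with the basis set of the geometry's level is found in ωB97X-D/def2-SVP. On the same structures, the calculation reaches a barrier that comes to 5.1 kcal/mol in electronic energy above the separated molecules at ωB97X-D/def2-SVP//B3LYP-D3(BJ)/def2-SVP in the gas phase. The two sides are separated by a reaction energy of -22.2 kcal/mol in electronic energy between the separate, relaxed molecules of the two sides at ωB97X-D/def2-SVP//B3LYP-D3(BJ)/def2-SVP in the gas phase. Set against B3LYP-D3(BJ)/def2-SVP, ωB97X-D/def2-SVP//B3LYP-D3(BJ)/def2-SVP raises the barrier, counted from the separated molecules, by 2.9 kcal/mol; both barriers are in electronic energy in the gas phase.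

The remaining level differs from the geometry's level in both functional and basis set. What does it give for this saddle point? Its single point comes to a barrier that comes to 9.5 kcal/mol in electronic energy above the separated molecules at M06-2X/def2-TZVP//B3LYP-D3(BJ)/def2-SVP in the gas phase, and the two sides stand at a reaction energy of -17.6 kcal/mol in electronic energy between the separate, relaxed molecules of the two sides at M06-2X/def2-TZVP//B3LYP-D3(BJ)/def2-SVP in the gas phase. Set against B3LYP-D3(BJ)/def2-SVP, M06-2X/def2-TZVP//B3LYP-D3(BJ)/def2-SVP raises the barrier, counted from the separated molecules, by 7.3 kcal/mol; both barriers are in electronic energy in the gas phase.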